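`N#Cc1cccc([C:6](=[O:2])[SiH3:5])c1`

The bonds to be made and broken all lie among the labelled atoms Si5, O2 and C6 of the drawing: `N#Cc1cccc([C:6](=[O:2])[SiH3:5])c1>>N#Cc1cccc([C:6][O:2][SiH3:5])c1`. As drawn, from left to right, this step is a 1,2-shift of silicon from carbon to oxygen in an acylsilane.

The reactant is a benzene ring with two substituents, and they stand meta to each other, with one ring carbon bearing hydrogen between them. The other three unsubstituted ring carbons also bear a hydrogen each. One substituent is a cyano group, a carbon triple-bonded to a nitrogen. The other substituent starts at the acyl carbon C6. This carbon has three neighbours: the ring carbon, O2 and Si5. C6-O2 is drawn as a double bond and Si5-C6 as a single bond. O2 has no partner apart from C6, and it ends the chain. Si5 carries three hydrogens, and C6 is its one neighbour other than hydrogen. No atom carries a formal charge as drawn.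

Three bonds are on the list of changes, and each joins two of the labelled atoms. Si5-O2 forms, between two atoms that share no bond in the reactant. Si5-C6 breaks. C6-O2 drops to a single bond. The bond from C6 to the ring stays in place, and the ring and the cyano group are drawn the same on both sides.

New in the product is the oxygen bridge: O2 now bears C6 and Si5 by single bonds. C6 now bears two single bonds, one to the ring and one to O2, and no hydrogen. That makes a neutral carbene centre.

In this class one molecule passes through the saddle point; level, geometries and harmonic frequencies: B3LYP-D3(BJ)/def2-SVP, gas phase; both barriers count from the reactant at its lowest located minimum. Added here is the change in zero-point energy, the energy that a molecule's vibrations keep even at absolute zero. This reaction's barrier: 35.8 kcal/mol in electronic energy, 35.4 kcal/mol with zero-point energy; the correction is -0.4 kcal/mol. 81 reactions counted for the class: a median correction of -0.7 kcal/mol, four in five between -1.1 kcal/mol and -0.4 kcal/mol. A margin of 0.4 kcal/mol around the electronic barrier less 0.7 kcal/mol took in at least four in five of these reactions: keep it for a further reaction. Here: 35.8 kcal/mol less 0.7 kcal/mol leaves 35.1 kcal/mol, against 35.4 kcal/mol computed: 0.3 kcal/mol apart, inside the margin.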